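Let us start with what the drawing shows. The diene `[CH2:5]=[CH:3][C:6](=[CH2:8])C` carries its methyl group on C6, an inner carbon, and its methylene ends are C5 and C8. In `O=C/[CH:7]=[CH:1]/C(F)(F)F` the aldehyde group sits on C7 and the trifluoromethyl group on C1. C5-C1 forms and C8-C7 forms. In the product `CC1=CC[C@@H](C(F)(F)F)[C@H](C=O)C1` the aldehyde and trifluoromethyl groups stand on neighbouring ring carbons. The path we follow is the endo one, with the aldehyde group s-cis to the C7-C1 double bond.

How high is the climb, judged from the structures alone? The forecaster reasoned that both groups on the alkene partner pull electron density away and bring its empty orbital close to the filled orbital of the methyl-bearing diene. It reasoned that the endo arrangement should help further, so the barrier should lie somewhat under that of a plain unactivated pair. For the energy of reaction, the forecaster argued that trading two pi bonds for two sigma bonds in a relaxed ring should release a great deal of energy.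

Now we need a convention: barriers are counted from the separated molecules; unless something else is named they are given in electronic energy, in the gas phase, at ωB97M-V/def2-TZVP//B3LYP-D3(BJ)/def2-SVP. With that settled, the calculation gives a barrier in electronic energy above the separated molecules at ωB97M-V/def2-TZVP//B3LYP-D3(BJ)/def2-SVP in the gas phase that comes to 13.0 kcal/mol. On the height of the climb, the blind forecast of 15.0 kcal/mol for the barrier in electronic energy above the separated molecules at ωB97M-V/def2-TZVP//B3LYP-D3(BJ)/def2-SVP in the gas phase was 2.0 kcal/mol too high, which counts as a hit. For the whole step we write down a reaction energy in electronic energy between the separate, relaxed molecules of the two sides at ωB97M-V/def2-TZVP//B3LYP-D3(BJ)/def2-SVP in the gas phase that comes to -50.4 kcal/mol. The blind forecast of -40.0 kcal/mol for the reaction energy in electronic energy between the separate, relaxed molecules of the two sides at ωB97M-V/def2-TZVP//B3LYP-D3(BJ)/def2-SVP in the gas phase was 10.4 kcal/mol too high.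

From where do we count? The two partners form a complex on the way in, and from that starting point we find a barrier in electronic energy above the complex of the two partners at ωB97M-V/def2-TZVP//B3LYP-D3(BJ)/def2-SVP in the gas phase that comes to 14.8 kcal/mol.

Then we keep the geometries and change the level. Side by side, the barrier in electronic energy above the separated molecules in the gas phase, always with the saddle point and the minima on both sides as optimised at B3LYP-D3(BJ)/def2-SVP, comes to 4.9 kcal/mol at B3LYP-D3(BJ)/def2-SVP, 11.9 kcal/mol at M06-2X/def2-TZVP, 7.9 kcal/mol at PBE0-D3(BJ)/def2-TZVP and 13.0 kcal/mol at ωB97M-V/def2-TZVP. Against the geometry's own level, going from B3LYP-D3(BJ)/def2-SVP to M06-2X/def2-TZVP//B3LYP-D3(BJ)/def2-SVP, in electronic energy in the gas phase, raises the barrier, counted from the separated molecules, by 7.0 kcal/mol. Likewise, going from B3LYP-D3(BJ)/def2-SVP to PBE0-D3(BJ)/def2-TZVP//B3LYP-D3(BJ)/def2-SVP, in electronic energy in the gas phase, raises the barrier, counted from the separated molecules, by 3.0 kcal/mol.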